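Student: Which bonds change in this step, and how high is its barrier? `C(C)(=O)O[C@@H]1[C@@H]([C@H](O[C@H]1n1c(=O)c(c(N(C[CH:3]=[CH2:6])C(=O)C)[c:9]c1)F)COC(C)=O)OC(C)=O>>O([C@@H]1[C@@H]([C@@H](COC(=O)C)O[C@H]1n1c[c:9]2[CH2:6][CH:3]CN(c2c(c1=O)F)C(=O)C)OC(=O)C)C(C)=O`

Tutor: Begin with the bonds as drawn: C6-C9 forms, C6-C3 turns into a single bond, and no bond breaks. Now look at the atoms involved. C9 is a ring carbon that bears the unpaired electron and no hydrogen. C6 is the terminal methylene carbon of the allyl group, and its neighbour C3 bears the unpaired electron in the product. The allyl group sits on a nitrogen that also carries an acetyl group, and this nitrogen is attached to the ring carbon next to C9. The neighbouring ring carbon carries fluorine, then comes a carbonyl carbon, and the ring nitrogen carries a sugar with three acetate groups.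

As drawn, the step is an attack of an aryl radical on an allyl group that closes a six-membered ring.

Two geometric questions are open. How close are C6 and C9 in the transition structure, and how long is C6-C3 there? The double bond of the reactant shows a C6-C3 separation of 1.32 Å in the path's first minimum. The transition state shows a C6-C9 separation of 2.40 Å at the saddle, beside a C6-C3 distance of 1.34 Å at the transition state. The product has C6-C9 at 1.51 Å at the path's product end, alongside C6-C3 measuring 1.49 Å at the product end of the path.

Now for your second question: what is the barrier, and where does the step finish? The energies here use the setting: gas-phase free energy (Grimme's treatment of low modes, 1 atm and 298 K), with barriers counted from the starting minimum. A neural network potential named OrbMol v2 yielded coordinates and energies. The step has a 2.6 kcal/mol barrier. Its balance is a -41.2 kcal/mol reaction energy, between the minima at either end. The barrier comes from one initial conformer. The potential approximates ωB97M-V with def2-TZVPD.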